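In `CN[N:2]=[CH2:5].C[N:4](C)[CH2:3]C>>CN[N:2]([CH2:5][N:4](C)C)[CH2:3]C`, N2 of the methylhydrazone of formaldehyde carries a methylamino group, whose nitrogen also bears a hydrogen, and its double bond runs to C5, a methylene end with two hydrogens and no further substituent. In the tertiary amine, N4 bears two methyl groups and an ethyl group, and C3 is the methylene carbon of that ethyl group, with a methyl group as its one carbon neighbour. Sorted by what happens to the bonds, this step stands with steps that start from two molecules, from a public data set, recomputed at one level, in which likewise two carbon-nitrogen bonds form, a carbon-nitrogen bond breaks and a carbon-nitrogen double bond becomes a single bond. In the steps of one class the same bonds change and the same ones share an atom; the members have at most 10 non-hydrogen atoms.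

Each molecule brings one carbon and one nitrogen to the four reacting atoms: N2 and C5 from the methylhydrazone, N4 and C3 from the amine. N4-C5 forms at the methylene end, and C5-N2 drops to a single bond. In the same step C3-N4 breaks and C3-N2 forms. At the saddle point these reacting atoms make up a ring of four atoms, in the sequence N2, C5, N4, C3. In the product, N2 bears the methylamino group, the ethyl group and C5, and the methylene carbon C5 links N2 to N4, which keeps its two methyl groups.

Measured from the separated molecules, the two barriers share one level, B3LYP-D3(BJ)/def2-SVP in the gas phase, which also gave geometries and harmonic frequencies; in this class two molecules meet at the saddle point. Zero-point energy is what a molecule's vibrations keep at absolute zero; a barrier takes in its change from starting point to saddle point. With zero-point energy the barrier of this step reads 68.5 kcal/mol, in electronic energy 68.3 kcal/mol: they differ by the correction, +0.2 kcal/mol. 102 steps of the class are counted: their median correction is +1.2 kcal/mol, and four of five run from +0.1 kcal/mol to +1.9 kcal/mol; this step's correction lies inside that range. A margin of 1.1 kcal/mol around the electronic barrier plus 1.2 kcal/mol took in at least four in five of these steps: keep it for a further step. The rule's answer for this step is 69.5 kcal/mol, the calculated barrier 68.5 kcal/mol; they part by 1.0 kcal/mol: inside the margin.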